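The forecaster thought at once of a four-centre exchange on seeing the two structures. Let us put them on the board ourselves. The reactant is `[H]/[N:1]=[CH:6]/N=N\[C:8](=O)[NH2:4]`, an open chain, and the product is `O=[C:8]1N=N[CH:6]([NH2:4])[NH:1]1`, a ring of five atoms. Reading along the chain, N1 is doubly bonded to C6, C6 carries the azo group, the azo group carries C8, and C8 bears both the carbonyl oxygen and the amino nitrogen N4. In the product N1 sits between C6 and C8, and N4 hangs on C6 as an amino group outside the ring. We can list what has to happen: C6-N4 forms, N1-C8 forms, C8-N4 breaks, and C6-N1 drops to a single bond. The reacting atoms N1, C6, N4 and C8 make a ring of four atoms at the saddle point.

Now to the reasoning from the structures alone. The forecaster reasoned that a four-centre exchange of this kind should carry a high intrinsic barrier, because the orbitals at the four atoms would have to overlap in a square arrangement. It reasoned that the conjugation of N4 with the carbonyl group would have to be given up before the new bonds could complete. The forecaster judged that the azo tether would keep the two ends near each other, but it thought that this would change the electronic cost only slightly. The forecaster argued that the carbonyl oxygen should make C8 attractive to N1, so that N1-C8 would be the contact that is furthest formed at the saddle point and should therefore be short there. It reasoned that N4 would resist leaving until N1 had begun to feed electron density to C8, so that C8-N4 should be stretched a good deal yet still present. The forecaster thought that the product ring would be stable enough to make the step release some energy, and it expected this to place the transition state in the middle of the path.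

We turn to the optimised saddle point and start with the contact between the imine nitrogen and the carbonyl carbon. The geometry has an N1-C8 distance of 2.08 Å at the transition state, against an N1-C8 distance of 1.37 Å at the product end of the path. On that contact, the blind forecast of 1.75 Å for N1-C8 at the transition state is 0.33 Å shorter than the calculated value. The next bond to ask about is the amide bond that has to go. It starts from a C8-N4 distance of 1.36 Å at the reactant end of the path and stands at a C8-N4 distance of 1.66 Å at the transition state. The forecast of 1.95 Å for C8-N4 is 0.29 Å longer than the calculated value. The remaining corner of the square is the new link from N4 to C6, for which we find a C6-N4 distance of 1.65 Å and a C6-N4 distance of 1.43 Å at the product end of the path.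

Lengths are one measure; how far has each bond come electronically? A word on definitions: by bond order is meant the Wiberg bond order in the IAO basis, by charge the IAO charge, at B3LYP-D3(BJ)/def2-SVP. In these terms C6-N4 has covered 66% of the way to its product bond order at the transition state, and N1-C8 has covered 29% of the way to its product bond order. The forecaster's guess that N1-C8 would be the furthest-formed contact does not hold: C6-N4 is further along. For the breaking bond, C8-N4 has covered 44% of the way to its product bond order. The imine bond itself shows a C6-N1 bond order of 1.29. Averaging over the square, the three forming and breaking bonds have made 46% of their change in bond order on average, and we also note a synchronicity of 0.79 at the transition state. As to where on the path this saddle point lies, the blind forecast that the transition state would be central holds: the transition state is central.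

That leaves the height of the climb. Our convention for the energies: the level is ωB97M-V/def2-TZVP//B3LYP-D3(BJ)/def2-SVP in the gas phase and the energies are given in electronic energy, unless something else is named; a barrier is counted from the minimum at the reactant end of the path. The product side comes out with a -27.0 kcal/mol reaction energy in electronic energy between the minima at the two ends of the path at ωB97M-V/def2-TZVP//B3LYP-D3(BJ)/def2-SVP in the gas phase. For the climb we can compare three functionals on one geometry: with the saddle point and the minima on both sides kept as optimised at B3LYP-D3(BJ)/def2-SVP, the barrier in electronic energy above the minimum at the reactant end of the path in the gas phase comes to 50.6 kcal/mol at B3LYP-D3(BJ)/def2-SVP, 49.5 kcal/mol at M06-2X/def2-TZVP and 47.6 kcal/mol at ωB97M-V/def2-TZVP. Against the final value of that series, the blind forecast of 45.0 kcal/mol for the barrier in electronic energy above the minimum at the reactant end of the path at ωB97M-V/def2-TZVP//B3LYP-D3(BJ)/def2-SVP in the gas phase lies 2.6 kcal/mol under the calculated value.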